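The reaction as drawn for the bromo member is `Br[C:7]([CH:8]=[CH2:1])=[CH2:2].CC(=O)OC[CH:4]=[O:3]>>CC(=O)OC[C@H:4]1[CH2:1][CH:8]=[C:7](Br)[CH2:2][O:3]1`. Here the diene `[CH2:1]=[CH:8][C:7](=[CH2:2])Br` meets the aldehyde `CC(=O)OC[CH:4]=[O:3]`, and the fluoro member has the diene `[CH2:1]=[CH:8][C:7](=[CH2:2])F` with the same aldehyde. The halogen sits on C7, an inner carbon of the diene. C7 itself forms no new bond, yet it stands next to C2, one of the two diene ends. The acetoxymethyl group sits on C4, the aldehyde carbon, in both members. Two bonds form, C1-C4 and C2-O3, and they close a ring of six atoms. C8-C7 rises to a double bond, and C1-C8, C2-C7 and C4-O3 drop to single bonds.

What should the halogen do to the barrier? The forecaster reasoned that the carbonyl would draw electron density from the diene. It thought that fluorine would pull the diene's occupied pi level down and make the diene a poorer donor. It judged that the lone-pair donation of fluorine would only partly make up for this pull. Bromine should withdraw less strongly, and its polarizability should soften the charge around C7. The forecaster expected the bromo member to have the lower barrier and guessed a size for the gap.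

The setting, unless another is named: electronic energy, ωB97M-V/def2-TZVP//B3LYP-D3(BJ)/def2-SVP, the gas phase, with a barrier measured from the separated molecules. The blind forecast that the bromo member would have the lower barrier holds: the barrier in electronic energy above the separated molecules at ωB97M-V/def2-TZVP//B3LYP-D3(BJ)/def2-SVP in the gas phase for the fluoro member, 28.3 kcal/mol, is higher than that for the bromo member, 26.1 kcal/mol. As for the size of the gap, the blind forecast of 1.5 kcal/mol for the gap by which the bromo member would lie below the other, both barriers taken in electronic energy above the separated molecules at ωB97M-V/def2-TZVP//B3LYP-D3(BJ)/def2-SVP in the gas phase, came out 0.7 kcal/mol too small, which counts as a hit. In the calculation, the barrier in electronic energy above the separated molecules at ωB97M-V/def2-TZVP//B3LYP-D3(BJ)/def2-SVP in the gas phase of the fluoro member lies 2.2 kcal/mol above that of the bromo member. What do the two barriers look like on the energies of the optimisation itself? The barrier in electronic energy above the separated molecules at B3LYP-D3(BJ)/def2-SVP in the gas phase for the fluoro member, 21.1 kcal/mol, is higher than that for the bromo member, 19.0 kcal/mol.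

What do the two saddle points look like? The reacting atoms form a ring of six atoms there, exo in each member. The transition state is central in both members.

Then comes the bond at the halogen's end of the diene, C2-O3, and with it the charges. The charges are IAO charges and the bond orders are of Wiberg's kind, in the IAO basis, at B3LYP-D3(BJ)/def2-SVP. The two members are about the same in the C2-O3 distance, the charge on C1, the charge on C4 and the charge on O3, all at the transition state.

The other forming bond is C1-C4, at the opposite end of the diene. In the optimised structures, C1-C4 at the transition state of the fluoro member, 2.01 Å, is shorter than that bond at the transition state of the bromo member, 2.05 Å.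

Where does the step end? The product of the bromo member is `CC(=O)OC[C@H]1CC=C(Br)CO1`, and that of the fluoro member is `CC(=O)OC[C@H]1CC=C(F)CO1`. For these two steps, the reaction energy in electronic energy between the separate, relaxed molecules of the two sides at ωB97M-V/def2-TZVP//B3LYP-D3(BJ)/def2-SVP in the gas phase for the fluoro member, -26.6 kcal/mol, is higher than that for the bromo member, -28.9 kcal/mol.

The atom to ask about now is C2, bonded to C7. The charge on C2 at the transition state of the bromo member, -0.13 e, is more positive than that at the transition state of the fluoro member, -0.17 e. Does the charge on C2 go along with the barrier in this pair? In this pair the lower barrier in electronic energy above the separated molecules at ωB97M-V/def2-TZVP//B3LYP-D3(BJ)/def2-SVP in the gas phase goes with the less negative charge on C2 at the transition state.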